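`[CH2:4]=[N+:3]=[N-:2].COC[C:1]1=[CH:9]CCCC1`

How far does the barrier of this diazomethane addition move when the methoxymethyl group on C1 is replaced by a 1,3-dioxolan-2-yl group?

Look at what is drawn. The methoxymethyl member is `[CH2:4]=[N+:3]=[N-:2].COC[C:1]1=[CH:9]CCCC1>>COC[C@:1]12CCCC[C@H:9]1[N:2]=[N:3][CH2:4]2`, and the 1,3-dioxolan-2-yl member has diazomethane meeting `[CH:9]1=[C:1](C2OCCO2)CCCC1`. C1 and C9 are the two alkene carbons of the six-membered ring: C1 carries the group, and C9 carries a hydrogen. The group that changes therefore stands directly on an atom that gains a bond. C4 of diazomethane bonds to C1 and N2 bonds to C9, and the two new bonds close a five-membered ring of C1, C9, N2, N3 and C4. In the methoxymethyl group, a methylene separates the single oxygen from C1. In the 1,3-dioxolan-2-yl group, the carbon attached to C1 bears two oxygens itself.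

The forecaster reasoned that diazomethane would be a nucleophilic dipole. The forecaster argued that the barrier would depend mainly on how electron-poor the alkene was. It expected both groups to draw electron density from the alkene, and it reasoned that the 1,3-dioxolan-2-yl group would draw more. It assumed that neither group would have a pi system in communication with the alkene, and it expected the difference to stay small for that reason. It expected the 1,3-dioxolan-2-yl member to have the lower barrier by a small margin.

The setting, unless another is named: electronic energy, ωB97M-V/def2-TZVP//B3LYP-D3(BJ)/def2-SVP, the gas phase, with a barrier measured from the separated molecules. The blind forecast that the 1,3-dioxolan-2-yl member would have the lower barrier holds: the barrier in electronic energy above the separated molecules at ωB97M-V/def2-TZVP//B3LYP-D3(BJ)/def2-SVP in the gas phase for the methoxymethyl member, 20.8 kcal/mol, is higher than that for the 1,3-dioxolan-2-yl member, 18.6 kcal/mol. For the size of the gap, the blind forecast of 1.5 kcal/mol for the gap by which the 1,3-dioxolan-2-yl member would lie below the other, both barriers taken in electronic energy above the separated molecules at ωB97M-V/def2-TZVP//B3LYP-D3(BJ)/def2-SVP in the gas phase, came out 0.7 kcal/mol too small, which counts as a hit. From one member to the other, the barrier in electronic energy above the separated molecules at ωB97M-V/def2-TZVP//B3LYP-D3(BJ)/def2-SVP in the gas phase of the 1,3-dioxolan-2-yl member lies 2.2 kcal/mol below that of the methoxymethyl member.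

Now take the transition state of each member, one bond at a time. C4-C1 is the bond at the carbon bearing the group, and N2-C9 is the bond at its neighbour. The bond orders are of Wiberg's kind, in the IAO basis, at B3LYP-D3(BJ)/def2-SVP. The two members are about the same in the C4-C1 distance, the N2-C9 distance, the share of its change in bond order that C4-C1 has made and the share of its change in bond order that N2-C9 has made, all at the transition state. C4-C1 and N2-C9 are about equally far along at the transition state of the 1,3-dioxolan-2-yl member. Along the path, the transition state is early in both members.

Then look at where the step ends: the reaction energy in electronic energy between the separate, relaxed molecules of the two sides at ωB97M-V/def2-TZVP//B3LYP-D3(BJ)/def2-SVP in the gas phase for the methoxymethyl member, -37.3 kcal/mol, is higher than that for the 1,3-dioxolan-2-yl member, -38.7 kcal/mol. One pair of barriers remains: the barrier in electronic energy above the separated molecules at B3LYP-D3(BJ)/def2-SVP in the gas phase for the methoxymethyl member, 16.8 kcal/mol, is higher than that for the 1,3-dioxolan-2-yl member, 14.3 kcal/mol.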